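Which end of the azide `N#CC[N:8]=[N+:5]=[N-:4]` joins which carbon of the alkene `COC(OC)/[CH:2]=[CH:7]/C`? The azide is a chain of three nitrogens: N8 carries the cyanomethyl group, N5 stands in the middle, and N4 is the bare terminal atom. The alkene has two different carbons: C2 carries the dimethoxymethyl group and C7 carries a methyl group. Each end of the azide can reach each carbon, and two ring closures are open.

What does each closure make? Path 1 is drawn as `N#CC[N:8]=[N+:5]=[N-:4].COC(OC)/[CH:2]=[CH:7]/C>>COC(OC)[C@H:2]1[N:4]=[N:5][N:8](CC#N)[C@@H:7]1C`. In this drawing N8-C7 forms and N4-C2 forms. Path 2 is drawn as `N#CC[N:8]=[N+:5]=[N-:4].COC(OC)/[CH:2]=[CH:7]/C>>COC(OC)[C@H:2]1[N:8](CC#N)[N:5]=[N:4][C@@H:7]1C`. Here N8-C2 forms and N4-C7 forms. Each product is a five-membered ring built from both alkene carbons and all three nitrogens. In the product of path 1, N8 is bonded to the carbon with the methyl group; in the product of path 2, N8 is bonded to the carbon with the dimethoxymethyl group. In both drawings the carbon-carbon double bond drops to a single bond, and N8-N5 drops to a single bond.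

What does the transition state of path 1 look like? The reacting atoms C7, C2, N4, N5 and N8 form a ring of five atoms. The optimised structure has lengths of 2.21 Å for N8-C7 and 2.15 Å for N4-C2 at the transition state of path 1.

And the transition state of path 2? The same five atoms form the ring, now with N8 opposite C2 and N4 opposite C7. In the calculation this saddle point has lengths of 2.19 Å for N8-C2 and 2.12 Å for N4-C7 at the transition state of path 2.

How far have the changing bonds come on the way to the two rings? By bond order is meant the Wiberg bond order in the IAO basis, at B3LYP-D3(BJ)/def2-SVP. On that scale, the transition state is early in both paths.

How high are the two barriers? Energies are given in electronic energy at ωB97M-V/def2-TZVP//B3LYP-D3(BJ)/def2-SVP in the gas phase and a barrier is counted from the separated molecules, unless something else is named. Both paths start from the same two molecules. In the calculation, the barrier in electronic energy above the separated molecules at ωB97M-V/def2-TZVP//B3LYP-D3(BJ)/def2-SVP in the gas phase on path 2, 17.9 kcal/mol, and that on path 1, 17.6 kcal/mol, are about the same.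

How wide is the gap between them? As computed, the barrier in electronic energy above the separated molecules at ωB97M-V/def2-TZVP//B3LYP-D3(BJ)/def2-SVP in the gas phase of path 1 and that of path 2 lie 0.3 kcal/mol apart, which counts as about the same. Path 1 and path 2 lie too close to name a winner.

Do the two saddle points differ in how the bonding has developed? The two paths are about the same in the mean share of their change in bond order that the two forming bonds have made and the synchronicity, all at the transition state.

What, then, differs within each forming ring? Each path pairs one alkene carbon with N8, the nitrogen bearing the cyanomethyl group, and the other alkene carbon with the terminal N4. The two contacts of each ring can be set against each other. N8-C7 at the transition state of path 1, 2.21 Å, is longer than N4-C2, 2.15 Å. N8-C2 at the transition state of path 2, 2.19 Å, is longer than N4-C7, 2.12 Å.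

What about the two products? They contain the same atoms and the same kinds of ring bonds, and they differ in which carbon stands next to N8. Computed for the two rings, the reaction energy in electronic energy between the separate, relaxed molecules of the two sides at ωB97M-V/def2-TZVP//B3LYP-D3(BJ)/def2-SVP in the gas phase on path 2, -36.1 kcal/mol, and that on path 1, -36.7 kcal/mol, are about the same.

One question remains: what do the two barriers look like with the energies taken from the level that gave the geometries? In that calculation, the barrier in electronic energy above the separated molecules at B3LYP-D3(BJ)/def2-SVP in the gas phase on path 2, 10.8 kcal/mol, and that on path 1, 11.2 kcal/mol, are about the same.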